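Start at the reactant end, with two separate molecules and nothing joined between them. One is trifluoronitromethane, `[O:8]=[N+:6]([O-:2])C(F)(F)F`: a nitrogen, N6, carrying a trifluoromethyl group and two oxygens, with O8 drawn on a double bond and O2 drawn on a single bond with a negative charge, while N6 has the positive charge. The other is methoxyacetylene, `[CH:1]#[C:5]OC`: a carbon-carbon triple bond between C5, which bears the methoxy group, and C1, which bears a hydrogen.

Now look at what I want at the other end. The product, `CO[C:5]1=[CH:1][O:8][N:6](C(F)(F)F)[O:2]1`, is a five-membered ring of two carbons, two oxygens and one nitrogen. Reading round it, the order is C5, C1, O8, N6, O2 and back to C5. Two bonds form, O8-C1 and O2-C5. Each oxygen of the nitro group ends up on one carbon of the alkyne: O8 on the carbon with the hydrogen, O2 on the carbon with the methoxy group. O8-N6 drops to a single bond. The triple bond between C1 and C5 ends as the double bond of the ring, and N6 keeps its trifluoromethyl group.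

Three things are open for anyone planning this. Where on the path does the transition state lie? How high is it? And do the two new bonds change together or one after the other?

For the energies, what follows is electronic energy at B3LYP-D3(BJ)/def2-SVP in the gas phase wherever nothing else is named, with each barrier counted from the complex of the two partners. Bond orders are Wiberg bond orders in the IAO basis.

On the way up, the thing to look at is the pair of gaps between the oxygens and the alkyne carbons. In the calculation, at 27% of the stretch of the path in which the bonds change the electronic energy at B3LYP-D3(BJ)/def2-SVP in the gas phase is 19.4 kcal/mol above the complex of the two partners, with O8-C1 at 2.14 Å (bond order 0.20), O2-C5 at 2.31 Å (0.15).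

The top of the climb is the transition state, where the reacting atoms form a ring of five atoms. The transition state lies at 46% of the stretch of the path in which the bonds change. Judged by how far the bond changes have come, the transition state is early. The calculation sets the height of that top at a 23.7 kcal/mol barrier in electronic energy above the complex of the two partners at B3LYP-D3(BJ)/def2-SVP in the gas phase, next to a 29.4 kcal/mol barrier in electronic energy above the complex of the two partners at ωB97M-V/def2-TZVP//B3LYP-D3(BJ)/def2-SVP in the gas phase.

Then look at the same two gaps once more, on the other side of the top. At 50% of the stretch of the path in which the bonds change the electronic energy at B3LYP-D3(BJ)/def2-SVP in the gas phase is 23.5 kcal/mol above the complex of the two partners, with O8-C1 at 1.88 Å (bond order 0.49), O2-C5 at 2.09 Å (0.36).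

That leaves the two new bonds and their timing. On the computed path, O8-C1 is half changed at 50% of the stretch of the path in which the bonds change, and O2-C5 is half changed at 59% of that stretch. As for the shape of the profile, the path has a single stage.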